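Student: Which bonds are made and which bonds change in `C[N+:5](=[CH2:3])[N-:2]C(=O)C(F)(F)F.Fc1ccc([C:7]#[CH:4])cc1>>C[N:5]1[CH2:3][CH:4]=[C:7](c2ccc(F)cc2)[N:2]1C(=O)C(F)(F)F`, and what becomes of the barrier of this step?

Tutor: Two bonds have to be made, C3-C4 and N2-C7, and no bond has to break outright. As drawn, from left to right, this step is a 1,3-dipolar cycloaddition of an azomethine imine to an alkyne. Let us go through the atoms one molecule at a time. The azomethine imine `[CH2:3]=[N+:5](C)[N-:2]C(=O)C(F)(F)F` holds three of the reacting atoms in a row: C3, N5 and N2. C3 is a methylene carbon, joined to N5 by a double bond. N5 bears a methyl group and a formal positive charge. N2 bears a formal negative charge and an acyl group, a carbonyl carbon with a trifluoromethyl group on it. The alkyne `[CH:4]#[C:7]c1ccc(F)cc1` offers C4 and C7, joined by a triple bond. C4 carries one hydrogen, and C7 carries a benzene ring with a fluorine atom in the para position. The new bond C3-C4 joins the methylene carbon to the hydrogen-bearing alkyne carbon, and the new bond N2-C7 joins the acylated nitrogen to the aryl-bearing carbon. C3-N5 drops to a single bond, and C4-C7, a triple bond in the alkyne, is a double bond in the product `C[N:5]1[CH2:3][CH:4]=[C:7](c2ccc(F)cc2)[N:2]1C(=O)C(F)(F)F`. That product has a ring of five atoms, N5, C3, C4, C7 and N2, and carries no formal charges.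

No structure was relaxed in a solvent model: each such model acts on the gas-phase geometries as they are; barriers are heights above the separated molecules; the barriers told here are electronic energies, all at B3LYP-D3(BJ)/def2-SVP. In a conductor-like polarizable continuum model of acetonitrile this step's barrier is 6.4 kcal/mol; in the SMD (solvation model based on density) continuum model of acetonitrile it is 5.7 kcal/mol; that makes a shift of -0.7 kcal/mol. In the class as counted, 207 steps, the shift of the barrier has -0.7 kcal/mol as its median and -1.3 kcal/mol to -0.3 kcal/mol as the span of eight in ten; this step, itself counted, lies within that span. As for a further step of this class, take 0.7 kcal/mol off its barrier in the conductor-like model of acetonitrile to estimate the one in the SMD model of acetonitrile, plus or minus 0.6 kcal/mol, the span's greatest distance from the median; what the margin covers is the shift's spread among the counted steps, not a model's error; with 0.6 kcal/mol of margin on 0.7 kcal/mol, eight cases of ten share the sign of the shift, while its size runs from -1.3 kcal/mol to -0.3 kcal/mol. Put to this step, the rule gives 6.4 kcal/mol less 0.7 kcal/mol, or 5.7 kcal/mol: to the tenth the barrier computed in the SMD model of acetonitrile; with nothing taken off the gap would be 0.7 kcal/mol. On the same geometries the more reliable ωB97M-V/def2-TZVP puts this step's gas-phase barrier 7.6 kcal/mol higher than B3LYP-D3(BJ)/def2-SVP does.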